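Read the bonds that have to be made and broken off the drawing: `N#C[C:1]1=[C:5](C2CCC2)[C@@H:8]2O[C@H:2]1[CH:7]=[CH:6]2>>N#C[c:1]1[c:5](C2CCC2)[cH:8]o[cH:2]1.[CH:6]#[CH:7]`. Two bonds have to break, C8-C6 and C2-C7, and no bond forms between atoms that start unjoined. What holds the reactant together? An oxygen bridges C8 and C2, a cyano group stands on C1, a cyclobutyl group stands on C5, and a double bond joins C6 and C7. The five-membered ring of C1, C5, C8, the oxygen and C2 stays. What else changes in the drawing? C8-C5 and C1-C2 rise to double bonds, C5-C1 drops to a single bond, and C7-C6 leaves as the triple bond of the alkyne.

The step drawn here, read from left to right, is a retro-Diels-Alder loss of an alkyne from a 7-oxanorbornadiene to a furan.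

Now, where do the structures come from? The saddle point and the minima on both sides were optimised at B3LYP-D3(BJ)/def2-SVP, and every other level you meet today is a single point on those structures. That leaves you with open questions. How high is the barrier at each level? What is the reaction energy at each level? And how far does each barrier stand from the one at the geometry's own level?

The setting, unless another is named: electronic energy, B3LYP-D3(BJ)/def2-SVP, the gas phase; a barrier is measured from the reactant at its lowest located minimum. Start with the geometry's own level. The calculation gives a barrier of 38.3 kcal/mol at B3LYP-D3(BJ)/def2-SVP in the gas phase, in electronic energy, above the reactant at its lowest located minimum. For the reaction as a whole, you get a 17.1 kcal/mol reaction energy at B3LYP-D3(BJ)/def2-SVP in the gas phase, in electronic energy, between the separate, relaxed molecules of the two sides.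

Take the other levels by name. Which is the nearest? It is the level with the same basis set. Here you find a barrier of 39.3 kcal/mol at B3LYP/def2-SVP//B3LYP-D3(BJ)/def2-SVP in the gas phase, in electronic energy, above the reactant at its lowest located minimum. The two sides of the reaction stand at a 12.0 kcal/mol reaction energy at B3LYP/def2-SVP//B3LYP-D3(BJ)/def2-SVP in the gas phase, in electronic energy, between the separate, relaxed molecules of the two sides.

Next, change both functional and basis set. This single point delivers a barrier of 39.8 kcal/mol at M06-2X/6-311+G(d,p)//B3LYP-D3(BJ)/def2-SVP in the gas phase, in electronic energy, above the reactant at its lowest located minimum. For the whole reaction, it yields a 15.9 kcal/mol reaction energy at M06-2X/6-311+G(d,p)//B3LYP-D3(BJ)/def2-SVP in the gas phase, in electronic energy, between the separate, relaxed molecules of the two sides. From B3LYP-D3(BJ)/def2-SVP to M06-2X/6-311+G(d,p)//B3LYP-D3(BJ)/def2-SVP the barrier, counted from the reactant at its lowest located minimum, rises by 1.5 kcal/mol; both barriers are in electronic energy in the gas phase.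

The last two levels share one basis set. What does the first of them say? You read a barrier of 43.2 kcal/mol at PBE0-D3(BJ)/def2-TZVP//B3LYP-D3(BJ)/def2-SVP in the gas phase, in electronic energy, above the reactant at its lowest located minimum. Beside it stands a 23.5 kcal/mol reaction energy at PBE0-D3(BJ)/def2-TZVP//B3LYP-D3(BJ)/def2-SVP in the gas phase, in electronic energy, between the separate, relaxed molecules of the two sides. From B3LYP-D3(BJ)/def2-SVP to PBE0-D3(BJ)/def2-TZVP//B3LYP-D3(BJ)/def2-SVP the barrier, counted from the reactant at its lowest located minimum, rises by 4.9 kcal/mol; both barriers are in electronic energy in the gas phase.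

And the final level? Its single point comes to a barrier of 43.0 kcal/mol at ωB97M-V/def2-TZVP//B3LYP-D3(BJ)/def2-SVP in the gas phase, in electronic energy, above the reactant at its lowest located minimum. The reaction itself comes to an 18.2 kcal/mol reaction energy at ωB97M-V/def2-TZVP//B3LYP-D3(BJ)/def2-SVP in the gas phase, in electronic energy, between the separate, relaxed molecules of the two sides. From B3LYP-D3(BJ)/def2-SVP to ωB97M-V/def2-TZVP//B3LYP-D3(BJ)/def2-SVP the barrier, counted from the reactant at its lowest located minimum, rises by 4.7 kcal/mol; both barriers are in electronic energy in the gas phase.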